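Question: what happens along the path of the step `C[Si](C)(C)[N:4]=[N+:9]=[N-:6].c1cc([C:2]#[CH:3])ccn1>>C[Si](C)(C)[n:4]1[n:9][n:6][cH:3][c:2]1-c1ccncc1`, and how high does the energy stand on the way?

Two bonds have to be made, N4-C2 and N6-C3, and no link has to be cut outright: N4, N9 and N6 stay joined in a chain, and C2 stays joined to C3. In the azide `C[Si](C)(C)[N:4]=[N+:9]=[N-:6]`, N4 carries the trimethylsilyl group, N9 is the central nitrogen with the formal positive charge, and N6 is the terminal nitrogen with the formal negative charge. N4-N9 and N9-N6 are both drawn as double bonds. In the alkyne `c1cc([C:2]#[CH:3])ccn1`, C2 carries the pyridine ring and C3 is the terminal carbon with its hydrogen; C2-C3 is drawn as a triple bond. The new bonds therefore tie the two ends of the azide chain to the two alkyne carbons. N4-C2 puts the silylated nitrogen next to the carbon that bears the pyridine ring, and N6-C3 puts the terminal nitrogen next to the terminal carbon. In the product `C[Si](C)(C)[n:4]1[n:9][n:6][cH:3][c:2]1-c1ccncc1`, the atoms N4, N9, N6, C3 and C2 make up a five-membered ring, with the trimethylsilyl group on N4, the pyridine ring on C2 and the hydrogen on C3.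

The step drawn here, read from left to right, is a 1,3-dipolar cycloaddition of an azide to an alkyne. The path runs in one stage. By bond order is meant the Wiberg bond order in the IAO basis, by charge the IAO charge. What stays open is where the transition state lies, how high it stands, and how far the bond changes have come there. Barriers are counted from the complex of the two partners; unless something else is named they are given in electronic energy, in the gas phase, at B3LYP-D3(BJ)/def2-SVP.

The atoms to watch are N4 and C2, and N6 and C3. 3% into the stretch of the path in which the bonds change, the electronic energy at B3LYP-D3(BJ)/def2-SVP in the gas phase stands at 14.1 kcal/mol above the complex of the two partners; N4-C2 is 2.47 Å long (bond order 0.07), N6-C3 is 2.41 Å long (0.09).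

Where does the transition state lie? The transition state lies at 32% of the stretch of the path in which the bonds change. How high does it stand? The calculation gives a barrier of 22.2 kcal/mol in electronic energy above the complex of the two partners at B3LYP-D3(BJ)/def2-SVP in the gas phase. Beside it stands a barrier of 26.2 kcal/mol in electronic energy above the complex of the two partners at ωB97M-V/def2-TZVP//B3LYP-D3(BJ)/def2-SVP in the gas phase. How far have the bond changes come at that point? Judged by how far the bond changes have come at the transition state, 24% on average (under 40% early, over 60% late), the transition state is early; the per cent of the stretch says where it lies on the way, which is another measure.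

Then the same four atoms again, N4 and C2, N6 and C3. 99% into the stretch of the path in which the bonds change, the electronic energy at B3LYP-D3(BJ)/def2-SVP in the gas phase stands at 43.8 kcal/mol below the complex of the two partners; N4-C2 is 1.48 Å long (bond order 1.16), N6-C3 is 1.39 Å long (1.30). At 99% of that stretch the path is not yet at its end: the energy there lies 14.1 kcal/mol above the minimum at the product end of the path. The step has a reaction energy of -57.9 kcal/mol in electronic energy between the minima at the two ends of the path at B3LYP-D3(BJ)/def2-SVP in the gas phase.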